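`COC(=O)[C:1]1=[CH:2]C[CH:4]=[CH:7]1.C[N:9]=[CH2:6]`

Two bonds have to be made: C4-C6 forms and C2-N9 forms. None of the existing bonds breaks outright. The labelled equation is `COC(=O)[C:1]1=[CH:2]C[CH:4]=[CH:7]1.C[N:9]=[CH2:6]>>COC(=O)[C:1]1=[CH:7][C@@H:4]2C[C@H:2]1[N:9](C)[CH2:6]2`. The carbon partner `COC(=O)[C:1]1=[CH:2]C[CH:4]=[CH:7]1` is a five-membered ring with two double bonds, C1-C2 and C4-C7, joined through the single bond C7-C1. An ester group stands on C1, and a methylene group links C2 and C4 on the other side of the ring. The second partner `C[N:9]=[CH2:6]` holds the double bond C6-N9, with a methyl group on N9 and two hydrogen atoms on C6.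

Reading the drawn structures forward, C4 takes up the carbon end C6 and C2 takes up the nitrogen end N9. C4-C7 drops to a single bond, C1-C2 drops to a single bond and C6-N9 drops to a single bond. C7-C1 rises to a double bond. The methylene group that linked C2 and C4 remains as a one-atom bridge in the bicyclic product `COC(=O)[C:1]1=[CH:7][C@@H:4]2C[C@H:2]1[N:9](C)[CH2:6]2`, where C1 still bears the ester group and N9 its methyl group.

At the saddle point the reacting atoms C1, C2, N9, C6, C4 and C7 form a ring of six atoms, and the approach is endo. The saddle point and the minima on both sides were optimised at B3LYP-D3(BJ)/def2-SVP in the gas phase; each other level enters as a single point on those structures.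

How high is the barrier of this step, and by how much does the number differ when another level evaluates the same structures? As the convention for the energies, what follows is electronic energy at B3LYP-D3(BJ)/def2-SVP in the gas phase wherever nothing else is named, with each barrier counted from the separated molecules.

The shifts come before the barriers, and the levels are taken by name, one family after another. Within the family of the geometry's own level, going from B3LYP-D3(BJ)/def2-SVP to B3LYP/6-31G(d)//B3LYP-D3(BJ)/def2-SVP, in electronic energy in the gas phase, raises the barrier, counted from the separated molecules, by 10.0 kcal/mol. With the dispersion term kept in the name, going from B3LYP-D3(BJ)/def2-SVP to B3LYP-D3(BJ)/6-31G(d)//B3LYP-D3(BJ)/def2-SVP, in electronic energy in the gas phase, raises the barrier, counted from the separated molecules, by 1.4 kcal/mol. For the next name in the list, going from B3LYP-D3(BJ)/def2-SVP to M06-2X/def2-TZVP//B3LYP-D3(BJ)/def2-SVP, in electronic energy in the gas phase, raises the barrier, counted from the separated molecules, by 6.2 kcal/mol. The last family appears with two basis sets. For one of them, going from B3LYP-D3(BJ)/def2-SVP to ωB97X-D/def2-SVP//B3LYP-D3(BJ)/def2-SVP, in electronic energy in the gas phase, raises the barrier, counted from the separated molecules, by 3.6 kcal/mol. For the other, going from B3LYP-D3(BJ)/def2-SVP to ωB97X-D/def2-TZVP//B3LYP-D3(BJ)/def2-SVP, in electronic energy in the gas phase, raises the barrier, counted from the separated molecules, by 8.0 kcal/mol.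

With the shifts in hand, the barriers themselves can be set side by side: the barrier in electronic energy above the separated molecules in the gas phase, always with the saddle point and the minima on both sides as optimised at B3LYP-D3(BJ)/def2-SVP, comes to 12.3 kcal/mol at B3LYP-D3(BJ)/def2-SVP, 22.3 kcal/mol at B3LYP/6-31G(d), 13.6 kcal/mol at B3LYP-D3(BJ)/6-31G(d), 18.4 kcal/mol at M06-2X/def2-TZVP, 15.8 kcal/mol at ωB97X-D/def2-SVP and 20.3 kcal/mol at ωB97X-D/def2-TZVP.

What does the step release at the same levels? The geometry's own level yields a -20.9 kcal/mol reaction energy in electronic energy between the separate, relaxed molecules of the two sides at B3LYP-D3(BJ)/def2-SVP in the gas phase. The single points then give a -12.0 kcal/mol reaction energy in electronic energy between the separate, relaxed molecules of the two sides at B3LYP/6-31G(d)//B3LYP-D3(BJ)/def2-SVP in the gas phase and a -20.2 kcal/mol reaction energy in electronic energy between the separate, relaxed molecules of the two sides at B3LYP-D3(BJ)/6-31G(d)//B3LYP-D3(BJ)/def2-SVP in the gas phase. Next stands a -19.6 kcal/mol reaction energy in electronic energy between the separate, relaxed molecules of the two sides at M06-2X/def2-TZVP//B3LYP-D3(BJ)/def2-SVP in the gas phase. The remaining two values are a -27.2 kcal/mol reaction energy in electronic energy between the separate, relaxed molecules of the two sides at ωB97X-D/def2-SVP//B3LYP-D3(BJ)/def2-SVP in the gas phase and a -20.3 kcal/mol reaction energy in electronic energy between the separate, relaxed molecules of the two sides at ωB97X-D/def2-TZVP//B3LYP-D3(BJ)/def2-SVP in the gas phase.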